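The bonds to break in `COC(C[C:8]1([O:1]C(C)C)[N:4]=[N:9]1)OC>>COC(C[C:8][O:1]C(C)C)OC.[N:4]#[N:9]` are C8-N4 and C8-N9, two bonds from one carbon, and no new connection between separate atoms is drawn on the right-hand side. As drawn, from left to right, this step is a loss of dinitrogen from a diazirine to a carbene. The molecule on the left carries a three-membered ring of one carbon and two nitrogens, with a double bond between the nitrogens. The ring carbon is C8, and it has no hydrogen: its other two bonds go to O1 and to a methylene carbon. O1 is an ether oxygen whose other partner is an isopropyl group. The methylene carbon leads on to a carbon with one hydrogen and two methoxy groups, a dimethyl acetal. N4 and N9 carry nothing else: each is bonded to C8 and to the other nitrogen. On the right stand two molecules. One is dinitrogen, made of N4 and N9 alone, with a triple bond between them where the ring has a double one. The other is the carbene, where C8 has two bonds, one to O1 and one to the methylene carbon, and is drawn with no hydrogen and no charge. By reaction energy is meant the difference between the separate, relaxed molecules of the two sides; electronic energies in the gas phase are used throughout; the two levels differ in how the energy is computed, not in the structures: the geometries are those of B3LYP-D3(BJ)/def2-SVP. This step's reaction energy reads 0.4 kcal/mol at M06-2X/def2-TZVP and -2.0 kcal/mol at ωB97M-V/def2-TZVP; that is a shift of -2.4 kcal/mol; so the reaction energy changes sign with the level. Among the 106 steps counted for this class, the shift has its median at -2.6 kcal/mol; -2.9 kcal/mol to -1.8 kcal/mol holds eight of ten; among those counted, this step lies inside that span. As to a further step of the class, the estimate of the reaction energy at ωB97M-V/def2-TZVP is the value at M06-2X/def2-TZVP less 2.6 kcal/mol, give or take 0.8 kcal/mol (how far that span reaches from its median); the margin is on the shift between the two levels alone, not on how accurate either level is. This step by the rule: 0.4 kcal/mol less 2.6 kcal/mol comes to -2.2 kcal/mol; the value computed at ωB97M-V/def2-TZVP is -2.0 kcal/mol; the difference, 0.2 kcal/mol, is inside the margin; if the 2.6 kcal/mol is left out, the gap comes to 2.4 kcal/mol.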